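`C1CCC([C:4]([CH:9]=[C:7]=[O:3])=[O:6])C1.C[C:5]#[CH:2]>>C[c:5]1[c:7](=[O:3])[cH:9][c:4](C2CCCC2)[o:6][cH:2]1`

`Fc1ccccc1[C:4]([CH:9]=[C:7]=[O:3])=[O:6].C[C:5]#[CH:2]>>C[c:5]1[c:7](=[O:3])[cH:9][c:4](-c2ccccc2F)[o:6][cH:2]1`

Each of the two reactions drawn here, read from left to right, is a [4+2] cycloaddition of an alpha-oxoketene with an alkyne to a 4H-pyran-4-one.

The single change between the two structures is the group on C4: a cyclopentyl group in the cyclopentyl member, a 2-fluorophenyl group in the 2-fluorophenyl member. The cyclopentyl group is a saturated five-membered carbocycle, joined through one of its ring carbons. The 2-fluorophenyl group is a benzene ring joined through one ring carbon, with fluorine on the neighbouring ring carbon. In both members one reactant is an alpha-oxoketene: O3, C7 and C9 make up the ketene unit, and C9, which bears one hydrogen, is bonded to C4, the carbon of a ketone carbonyl with oxygen O6. The other reactant, the same in both members, is propyne, with a hydrogen on C2 and a methyl group on C5. Two bonds form: O6-C2 joins the ketone oxygen to the hydrogen-bearing alkyne carbon, and C7-C5 joins the ketene carbon that carries O3 to the methyl-bearing alkyne carbon. No pair of bonded atoms comes apart. O6-C4 drops to a single bond, C9-C7 drops to a single bond, C4-C9 rises to a double bond, and C2-C5 drops from a triple to a double bond. C4 itself takes part in neither new bond; it is bonded directly to O6, and C9 stands between it and C7. Each product is a six-membered ring of five carbons and one oxygen, carrying a carbonyl oxygen, a methyl group and the member's own group. In it, O6 is the ring oxygen, between C2 and C4, and C7 carries O3, between C5 and C9.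

A gap is called only where it is larger than 1.0 kcal/mol; the energies in both media rest on the geometries optimised in the gas phase; the zero of both barriers is the separated molecules; the barriers are given in electronic energy, all of them at B3LYP-D3(BJ)/def2-SVP.

In the gas phase one finds a barrier of 18.1 kcal/mol for the cyclopentyl member and of 17.2 kcal/mol for the 2-fluorophenyl member; the gap, 0.9 kcal/mol, is too close to call.

The cyclopentyl member's barrier stands at 21.1 kcal/mol and the 2-fluorophenyl member's at 19.9 kcal/mol in a conductor-like polarizable continuum model of acetonitrile; the 2-fluorophenyl member's is the lower by 1.2 kcal/mol.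

The cyclopentyl member's barrier moves by +3.0 kcal/mol from the gas phase to the conductor-like model of acetonitrile, the 2-fluorophenyl member's by +2.7 kcal/mol: the gap (the 2-fluorophenyl member's barrier less the cyclopentyl member's) goes from -0.9 kcal/mol to -1.2 kcal/mol and so moves by 0.3 kcal/mol.

Taking the counted pairs of the class together, 299 pairs of 216 reactions, the median size of a barrier's move is 2.6 kcal/mol, that of a gap's move 0.4 kcal/mol; 0.7 kcal/mol or less is the move of eight gaps in ten; where the gap is called in the gas phase, in 196 pairs, the order holds in the conductor-like model of acetonitrile in 170, turns in 2 and is too close to call in 24; this pair is one of those counted.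

For a further pair of this class, the estimate of the gap in the conductor-like model of acetonitrile is the gap in the gas phase, to within 0.7 kcal/mol in eight cases of ten; against a gap's 0.4 kcal/mol, a barrier's own median move is 2.6 kcal/mol: twice as much or more; how true the continuum model is lies outside these numbers.

This pair's gap moves by 0.3 kcal/mol, within the allowance of 0.7 kcal/mol; and an order that cannot be called in the gas phase is called in the conductor-like model of acetonitrile: the lower barrier is the 2-fluorophenyl member's.

How often such an estimate holds was counted on some computed cases of the class; for further cases it may hold less often.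

On the same geometries the more reliable ωB97M-V/def2-TZVP gives gas-phase barriers of 25.8 kcal/mol for the cyclopentyl member and 25.3 kcal/mol for the 2-fluorophenyl member.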